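`O=[S@@:7]1[CH2:9][CH:1]=[CH:5][CH2:3][O:4]1`

What is the barrier of the step drawn here, where does it stand among the steps of its class, and what allowance does it give for a next step of that class? The sulfur S7 in the reaction `O=[S@@:7]1[CH2:9][CH:1]=[CH:5][CH2:3][O:4]1>>O=[S:7]=[O:4].[CH2:9]=[CH:1][CH:5]=[CH2:3]` carries a doubly bonded oxygen outside the ring, is bonded to O4 and to the methylene carbon C9, and is a stereocentre as drawn. As drawn, from left to right, this step is a retro-hetero-Diels-Alder loss of sulfur dioxide from a sultine to a diene. The left side is a single ring of six atoms, running S7, C9, C1, C5, C3, O4 and back to S7. C3 is a second methylene carbon, and it is bonded to O4. C1 and C5 are the two alkene carbons, joined by the ring's double bond, and each bears one hydrogen. The ring carries no substituent on any carbon. The right side has two molecules: sulfur dioxide and an open chain of four carbons. Two bonds break, C9-S7 and C3-O4, and these are the ring's two links between the sulfur unit and the carbons. No bond forms between atoms that were unbonded. C9-C1 rises to a double bond, C5-C3 rises to a double bond, and C1-C5 drops to a single bond. O4-S7 rises to a double bond. S7 now bears two oxygens and no carbon, and C9 and C3 stand as the methylene ends of the diene. At the saddle point the reacting atoms form a ring of six atoms, and the shape of the transition state is exo. Electronic energies in the gas phase, barriers from the reactant at its lowest located minimum; both levels on geometries from B3LYP-D3(BJ)/def2-SVP. At B3LYP/def2-SVP this step's barrier is 21.4 kcal/mol, at B3LYP-D3(BJ)/def2-SVP 21.2 kcal/mol: a move by -0.2 kcal/mol. Over 82 steps of the class, computed alike, that change has a median of -0.5 kcal/mol; its middle eight tenths run from -2.0 kcal/mol to +0.2 kcal/mol: this step lies inside that span. Between B3LYP/def2-SVP and B3LYP-D3(BJ)/def2-SVP the class's median move is small, -0.5 kcal/mol: on a next step of this class computed alike it is the allowance that counts: 1.5 kcal/mol around the barrier at B3LYP/def2-SVP with the median added, as in eight of ten or more of these steps. On this step itself 21.4 kcal/mol with the median added gives 20.9 kcal/mol, 0.3 kcal/mol from the 21.2 kcal/mol at B3LYP-D3(BJ)/def2-SVP: within that allowance; without the median added the miss is 0.2 kcal/mol; this step is itself among the 82 steps counted.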